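`FC(F)(F)[C:7]#[C:8][CH2:5][O:2][S:1]c1ccccc1`

In the reactant, S1 carries a phenyl group and is bonded to O2, and O2 is attached to the methylene carbon C5. C5 is joined to the alkyne carbon C8, and the other alkyne carbon, C7, bears the trifluoromethyl group. The step as drawn is `FC(F)(F)[C:7]#[C:8][CH2:5][O:2][S:1]c1ccccc1>>FC(F)(F)[C:7](=[C:8]=[CH2:5])[S@:1](c1ccccc1)=[O:2]`. As drawn, from left to right, this step is a [2,3]-sigmatropic rearrangement of a propargylic sulfenate to an allenyl sulfoxide. From left to right, C7-S1 forms and C5-O2 breaks in the same step, C7-C8 drops from a triple to a double bond, C8-C5 rises to a double bond and O2-S1 rises to a double bond. At the transition state the reacting atoms form a ring of five atoms.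

The forecaster reasoned that the barrier would come mainly from bending the linear alkyne toward sulfur and from a carbon-oxygen bond partly broken ahead of the new carbon-sulfur bond. The trifluoromethyl group should make C7 a better acceptor for the sulfur lone pair, and the forecaster thought that this would trim the barrier somewhat. The forecaster argued that a weak sulfur-oxygen single bond and a carbon-oxygen single bond would be traded for a strong sulfur-oxygen double bond and a carbon-sulfur single bond. The forecaster expected the sulfoxide to be considerably more stable than the sulfenate, and it judged the step to be clearly downhill.

How high is the saddle point, and where does the step end? In what follows, energies are given in electronic energy at ωB97M-V/def2-TZVP//B3LYP-D3(BJ)/def2-SVP in the gas phase and a barrier is counted from the reactant at its lowest located minimum, unless something else is named. In the calculation, keeping the structures of the saddle point and of the minima on both sides as B3LYP-D3(BJ)/def2-SVP gave them, the barrier in electronic energy above the reactant at its lowest located minimum in the gas phase is 20.0 kcal/mol at B3LYP-D3(BJ)/def2-SVP, 18.7 kcal/mol at B3LYP/6-31G(d), 14.1 kcal/mol at PBE0-D3(BJ)/def2-TZVP, 22.9 kcal/mol at ωB97X-D/6-311+G(d,p) and 19.4 kcal/mol at ωB97M-V/def2-TZVP. The blind forecast of 16.0 kcal/mol for the barrier in electronic energy above the reactant at its lowest located minimum at ωB97M-V/def2-TZVP//B3LYP-D3(BJ)/def2-SVP in the gas phase turned out 3.4 kcal/mol too low.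

The other levels can be read against the one that supplied the geometries. First, with B3LYP-D3(BJ)/def2-SVP as the reference, B3LYP/6-31G(d)//B3LYP-D3(BJ)/def2-SVP gives a barrier, counted from the reactant at its lowest located minimum, that is 1.3 kcal/mol lower, in electronic energy in the gas phase. Next, with B3LYP-D3(BJ)/def2-SVP as the reference, PBE0-D3(BJ)/def2-TZVP//B3LYP-D3(BJ)/def2-SVP gives a barrier, counted from the reactant at its lowest located minimum, that is 5.9 kcal/mol lower, in electronic energy in the gas phase. Then, with B3LYP-D3(BJ)/def2-SVP as the reference, ωB97X-D/6-311+G(d,p)//B3LYP-D3(BJ)/def2-SVP gives a barrier, counted from the reactant at its lowest located minimum, that is 2.9 kcal/mol higher, in electronic energy in the gas phase.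

A continuum around the molecule is the last variation on the same saddle point. The barrier, counted from the reactant at its lowest located minimum, moves by 0.6 kcal/mol on the way from the gas phase into a conductor-like polarizable continuum model of acetonitrile, at B3LYP-D3(BJ)/def2-SVP, in electronic energy: the two values count as about the same; the barrier, counted from the reactant at its lowest located minimum, moves by 0.1 kcal/mol on the way from the gas phase into the SMD (solvation model based on density) continuum model of acetonitrile, at B3LYP-D3(BJ)/def2-SVP, in electronic energy: the two values count as about the same. The barrier, counted from the reactant at its lowest located minimum, moves by 0.3 kcal/mol on the way from the gas phase into a conductor-like polarizable continuum model of toluene, at B3LYP-D3(BJ)/def2-SVP, in electronic energy: the two values count as about the same; the barrier, counted from the reactant at its lowest located minimum, moves by 0.1 kcal/mol on the way from the gas phase into the SMD (solvation model based on density) continuum model of toluene, at B3LYP-D3(BJ)/def2-SVP, in electronic energy: the two values count as about the same.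

What remains is the end of the path. The step carries a 5.1 kcal/mol reaction energy in electronic energy between the minima at the two ends of the path at B3LYP-D3(BJ)/def2-SVP in the gas phase. The path closes with a -3.6 kcal/mol reaction energy in electronic energy between the minima at the two ends of the path at ωB97M-V/def2-TZVP//B3LYP-D3(BJ)/def2-SVP in the gas phase. The reactant and product have a -3.7 kcal/mol reaction energy in electronic energy between the reactant and the product, each at its lowest located minimum at ωB97M-V/def2-TZVP//B3LYP-D3(BJ)/def2-SVP in the gas phase. The blind forecast of -20.0 kcal/mol for the reaction energy in electronic energy between the reactant and the product, each at its lowest located minimum at ωB97M-V/def2-TZVP//B3LYP-D3(BJ)/def2-SVP in the gas phase turned out 16.3 kcal/mol too low.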